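You asked me this: how high is the barrier for `Clc1cccc([C@@H:9]([CH:3]=[CH2:5])[S:7][C:2]#[N:1])c1>>Clc1cccc(/[CH:9]=[CH:3]\[CH2:5][N:1]=[C:2]=[S:7])c1`, and what does its transition state look like?

The forecaster's first thought on seeing these structures was that the six atoms N1, C2, S7, C9, C3 and C5 would close into one cyclic arrangement. As drawn, from left to right, this step is a [3,3]-sigmatropic rearrangement of an allylic cyanate or thiocyanate to an isocyanate or isothiocyanate.

Let us go through the drawing slowly, since everything that comes later hangs on it. On the left, C9 carries the chloro-substituted aryl ring and also S7. S7 holds the cyano group, made of C2 and N1. C9 is joined to C3, and C3 is joined by a double bond to the terminal carbon C5. On the right, the nitrogen sits on C5, and the aryl ring stands on a new alkene. Reading the two sides against each other, N1-C5 forms and S7-C9 breaks. C3-C5 drops to a single bond, and C9-C3 rises to a double bond. In the cyano group, C2-S7 rises to a double bond, and the triple bond N1-C2 becomes a double bond.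

Now come back to the forecaster, who had only this drawing to reason from. The forecaster reasoned that the aryl ring on C9 would spread out any positive charge arising there as the thiocyanate departs. It argued that the thiocyanate should be a good, soft leaving group. It concluded that the bond to sulfur should be stretched further than the bond to nitrogen is formed. The forecaster expected a long S7-C9 distance and a shorter, still incomplete N1-C5 distance. The forecaster judged the step clearly downhill because the product gains a stabler isothiocyanate linkage and a conjugated alkene. It concluded that the transition state should be early. The forecaster expected the help to bond cleavage at C9 and the conjugation developing in the product to ease the barrier. Finally the forecaster guessed a figure for the barrier and a length for each of the two bonds.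

Let us now put the drawing aside and see what the calculation has to say, starting with the energy you asked about. The level is B3LYP-D3(BJ)/def2-TZVP//B3LYP-D3(BJ)/def2-SVP in the gas phase, the energies are given in enthalpy and a barrier is counted from the reactant at its lowest located minimum, unless something else is named.

For this step the calculation gives a barrier of 15.4 kcal/mol at B3LYP-D3(BJ)/def2-TZVP//B3LYP-D3(BJ)/def2-SVP in the gas phase, in enthalpy, above the reactant at its lowest located minimum. The blind forecast of 23.0 kcal/mol for the barrier in enthalpy above the reactant at its lowest located minimum at B3LYP-D3(BJ)/def2-TZVP//B3LYP-D3(BJ)/def2-SVP in the gas phase lies 7.6 kcal/mol over the calculated value. The step as a whole comes with a -9.1 kcal/mol reaction energy at B3LYP-D3(BJ)/def2-TZVP//B3LYP-D3(BJ)/def2-SVP in the gas phase, in enthalpy, between the reactant and the product, each at its lowest located minimum.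

Your second question concerns the geometry, so take the two reacting bonds one at a time. The nitrogen end of the ring shows N1-C5 measuring 2.25 Å at the transition state. The forecast of 2.30 Å for N1-C5 is 0.05 Å longer than the calculated value and counts as a hit. The finished bond has N1-C5 measuring 1.44 Å at the product end of the path.

The sulfur end comes next, and here there are two points on the path to compare. The bond to sulfur shows S7-C9 measuring 1.90 Å at the reactant end of the path and S7-C9 measuring 2.68 Å at the transition state. The forecast of 2.50 Å for S7-C9 is 0.18 Å shorter than the calculated value.

Lengths alone tell you only part of the story, so we also need the electrons. Bond orders are Wiberg bond orders in the IAO basis and charges are IAO charges, at B3LYP-D3(BJ)/def2-SVP. At the top of the climb the two reacting bonds carry an N1-C5 bond order of 0.25 at the transition state and an S7-C9 bond order of 0.27. On the cyano side of the ring the optimised structure has a C2-S7 bond order of 1.50 and an N1-C2 bond order of 2.43. On the allyl side it has a C9-C3 bond order of 1.43 and a C3-C5 bond order of 1.50.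

Charges are worth reading in pairs, each atom at both points of the path. N1 carries -0.23 e on N1 at the reactant end of the path and -0.31 e on N1 at the transition state. S7 carries 0.22 e on S7 at the reactant end of the path and -0.02 e on S7 at the transition state. The terminal carbon C5 carries -0.27 e on C5 at the reactant end of the path and -0.15 e on C5 at the transition state.

The motion across the top has a single imaginary frequency of 230i cm-1. N1-C5 makes up 73% of the stretching of the two forming and breaking bonds in the imaginary mode, and S7-C9 makes up 27% of the stretching of the two forming and breaking bonds in the imaginary mode.

How far has each bond come by that point? N1-C5 stands at 25% of its change in bond order at the transition state, and S7-C9 stands at 70% of its change in bond order. On average the two forming and breaking bonds stand at 47% of their change in bond order. The step has a synchronicity of 0.53 at the transition state. S7-C9 is further along than N1-C5 at the transition state. As for the sequence, along the path N1-C5 lags behind S7-C9. The path has a single stage.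

That leaves the look of the transition state. The blind forecast that the transition state would be early does not hold: this is a central transition state. On the same geometries the more reliable ωB97M-V/def2-TZVP puts this step's barrier 9.5 kcal/mol higher than B3LYP-D3(BJ)/def2-TZVP does. For steps much like this one ωB97M-V/def2-TZVP puts the reaction energy about 4 kcal/mol higher than B3LYP-D3(BJ)/def2-TZVP does, which would make it about -5 kcal/mol in enthalpy for this step.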